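In `CC(=O)Oc1cc[n:1]cc1` the ester group stands on the ring carbon opposite N1, while N1 itself carries no substituent and its two ring neighbours each bear a hydrogen. The partner `[CH2:5]1[O:2][O:4]1` is a three-membered ring of one carbon and two oxygens. Its carbon, C5, bears two hydrogens, and O2 and O4 are bonded to each other and to C5. The step as drawn is `CC(=O)Oc1cc[n:1]cc1.[CH2:5]1[O:2][O:4]1>>CC(=O)Oc1cc[n+:1]([O-:2])cc1.[CH2:5]=[O:4]`.

The step drawn here, read from left to right, is an oxidation of a pyridine at nitrogen to its N-oxide by a dioxirane.

Reading the two sides, N1-O2 forms, and O2-O4 and O2-C5 break. O4-C5 rises to a double bond, and that carbon and oxygen leave as a separate molecule. N1 ends with a formal positive charge, and O2 with a formal negative one.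

The saddle point and the minima on both sides were optimised at B3LYP-D3(BJ)/def2-SVP, and every other level in this discussion is a single point on those geometries. How high is the barrier of this step at each level? How far does each level stand from the geometry's own?

The setting, unless another is named: electronic energy, B3LYP-D3(BJ)/def2-SVP, the gas phase, with a barrier measured from the separated molecules.

The shifts come ahead of the barriers themselves. For this saddle point, in electronic energy in the gas phase, the change from B3LYP-D3(BJ)/def2-SVP to PBE0-D3(BJ)/def2-SVP//B3LYP-D3(BJ)/def2-SVP raises the barrier, counted from the separated molecules, by 3.7 kcal/mol. At the next level in the sequence, in electronic energy in the gas phase, the change from B3LYP-D3(BJ)/def2-SVP to ωB97X-D/def2-SVP//B3LYP-D3(BJ)/def2-SVP raises the barrier, counted from the separated molecules, by 8.8 kcal/mol. With the next basis set, in electronic energy in the gas phase, the change from B3LYP-D3(BJ)/def2-SVP to ωB97X-D/def2-TZVP//B3LYP-D3(BJ)/def2-SVP raises the barrier, counted from the separated molecules, by 9.4 kcal/mol. For the last level of the sequence, in electronic energy in the gas phase, the change from B3LYP-D3(BJ)/def2-SVP to M06-2X/def2-TZVP//B3LYP-D3(BJ)/def2-SVP raises the barrier, counted from the separated molecules, by 14.0 kcal/mol.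

How high, then, are the barriers in the same order? The step starts from a barrier of 10.2 kcal/mol in electronic energy above the separated molecules at B3LYP-D3(BJ)/def2-SVP in the gas phase. The first single point gives a barrier of 13.9 kcal/mol in electronic energy above the separated molecules at PBE0-D3(BJ)/def2-SVP//B3LYP-D3(BJ)/def2-SVP in the gas phase. Next in the sequence stands a barrier of 19.0 kcal/mol in electronic energy above the separated molecules at ωB97X-D/def2-SVP//B3LYP-D3(BJ)/def2-SVP in the gas phase. The sequence continues with a barrier of 19.6 kcal/mol in electronic energy above the separated molecules at ωB97X-D/def2-TZVP//B3LYP-D3(BJ)/def2-SVP in the gas phase. It closes with a barrier of 24.2 kcal/mol in electronic energy above the separated molecules at M06-2X/def2-TZVP//B3LYP-D3(BJ)/def2-SVP in the gas phase.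

Now the reaction energies, taken in the same order. The geometry's own level gives a reaction energy of -32.9 kcal/mol in electronic energy between the separate, relaxed molecules of the two sides at B3LYP-D3(BJ)/def2-SVP in the gas phase. The single points begin with a reaction energy of -31.4 kcal/mol in electronic energy between the separate, relaxed molecules of the two sides at PBE0-D3(BJ)/def2-SVP//B3LYP-D3(BJ)/def2-SVP in the gas phase. Next comes a reaction energy of -30.1 kcal/mol in electronic energy between the separate, relaxed molecules of the two sides at ωB97X-D/def2-SVP//B3LYP-D3(BJ)/def2-SVP in the gas phase. The sequence continues with a reaction energy of -28.2 kcal/mol in electronic energy between the separate, relaxed molecules of the two sides at ωB97X-D/def2-TZVP//B3LYP-D3(BJ)/def2-SVP in the gas phase. The step closes with a reaction energy of -25.2 kcal/mol in electronic energy between the separate, relaxed molecules of the two sides at M06-2X/def2-TZVP//B3LYP-D3(BJ)/def2-SVP in the gas phase.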